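`C/[N:8]=[N+:4](\C)[N-:7]c1cccc(Cl)c1.Cl[C:2]#[CH:6]`

Start with what sits on the reacting atoms. The azimine is a chain of three nitrogens, N8, N4 and N7. N8 carries a methyl group and is drawn double-bonded to N4. N4 carries the second methyl group and the formal positive charge. N7 carries the formal negative charge and an aryl ring, a phenyl ring with a chlorine in the meta position. The other molecule is a small alkyne: C2 bears a chlorine, C6 bears a hydrogen, and the two are joined by a triple bond.

Written out, the step is `C/[N:8]=[N+:4](\C)[N-:7]c1cccc(Cl)c1.Cl[C:2]#[CH:6]>>C[N:8]1[N:4](C)[N:7](c2cccc(Cl)c2)[CH:6]=[C:2]1Cl`.

As drawn, from left to right, this step is a 1,3-dipolar cycloaddition of an azimine to an alkyne.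

Reading the two sides against each other, two bonds form: N8-C2 and N7-C6. The product as drawn is a five-membered ring of three nitrogens and two carbons. N8-N4 drops to a single bond. C2-C6 is drawn triple on the left and double on the right. The chlorine stays on C2 and the hydrogen on C6, so N8, with its methyl group, ends up next to the chlorine-bearing carbon, and N7, with its aryl ring, next to the hydrogen-bearing carbon. N4 forms no new bond to carbon and keeps its methyl group. The chlorine on the aryl ring takes no part in any bond change as drawn. The formal charges of the left side are gone on the right.

For the numbers, energies are given in electronic energy at B3LYP-D3(BJ)/def2-SVP in the gas phase, unless something else is named, and a barrier is counted from the complex of the two partners. For the bonds, the bond orders are of Wiberg's kind, in the IAO basis.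

The atoms to watch are N8 and C2 on one side, N7 and C6 on the other: 2% into the stretch of the path in which the bonds change, the electronic energy at B3LYP-D3(BJ)/def2-SVP in the gas phase stands at 9.2 kcal/mol above the complex of the two partners; N8-C2 is 2.54 Å long (bond order 0.07), N7-C6 is 2.58 Å long (0.06).

Where does the transition state lie? The transition state comes at 38% of the stretch of the path in which the bonds change.

How high is the transition state? The calculation gives a barrier in electronic energy above the complex of the two partners at B3LYP-D3(BJ)/def2-SVP in the gas phase that comes to 17.9 kcal/mol. Beside it the calculation also has a barrier in electronic energy above the complex of the two partners at ωB97M-V/def2-TZVP//B3LYP-D3(BJ)/def2-SVP in the gas phase that comes to 20.0 kcal/mol.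

Is this transition state early or late? Judged by how far the bond changes have come, the transition state is early. The path runs in one stage.

Now N8 and C2, N7 and C6 again: 73% into the stretch of the path in which the bonds change, the electronic energy at B3LYP-D3(BJ)/def2-SVP in the gas phase stands at 5.1 kcal/mol below the complex of the two partners; N8-C2 is 1.66 Å long (bond order 0.86), N7-C6 is 1.88 Å long (0.71).

The point at 73% of that stretch is not the path's end: its energy stands 43.1 kcal/mol above the minimum at the product end of the path. For the whole path the calculation finds a reaction energy of -48.2 kcal/mol in electronic energy between the minima at the two ends of the path at B3LYP-D3(BJ)/def2-SVP in the gas phase.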